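How far along its path does the saddle point of this ketene step lie, and does that go with the rest of its class?

Let us begin at the reactant end of the path, before any bond has started to change. Two separate molecules stand there, and the reaction as drawn is `ClC=[C:8]=[O:5].CO[C:3](C)=[C:6]=O>>CO[C@@:3]1(C)/[C:8](=C/Cl)[O:5][C:6]1=O`. As drawn, from left to right, this step is a [2+2] cycloaddition of two ketenes to a 4-alkylidene beta-lactone (the diketene type).

Take the partners one at a time. The left-hand molecule is a ketene, a chain of three atoms: a carbon carrying one chlorine and one hydrogen, then C8, then O5. C8 is the middle atom of that chain, with a double bond to each neighbour. O5 is a terminal oxygen. The right-hand molecule is a ketene too, with the chain C3, C6 and an unlabelled terminal oxygen. C3 is the end carbon, and it carries a methoxy group and a methyl group. C6 is the middle carbon, double-bonded to C3 and to that oxygen.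

Now read from left to right. C3-C8 forms, joining the end carbon of one ketene to the middle carbon of the other. C6-O5 forms, joining the middle carbon of the second ketene to the oxygen of the first. No bond is drawn as cut outright. C3-C6 drops to a single bond, and C8-O5 drops to a single bond.

The drawn product has one ring of four members. Going round it from C3, one meets C8, O5, C6 and then C3 again. C3 keeps its methoxy and methyl groups and has C8 and C6 as its other two neighbours, so it carries four different groups and is drawn with one fixed configuration. C8 keeps its double bond to the carbon with chlorine and hydrogen, and that double bond now stands outside the ring. C6 keeps the double bond to its own oxygen and is the carbonyl carbon of the lactone. O5, a terminal oxygen at the start, now links C8 and C6.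

At the reacting atoms, then, the methoxy and methyl groups stand directly on C3, and the chlorine stands one atom away from C8. O5 carries no group of its own, and C6 carries only its oxygen.

At B3LYP-D3(BJ)/def2-SVP in the gas phase: electronic energies, counted from the complex of the two partners; a bond's progress is the share made of its change in Wiberg bond order between the path's two ends. This step's barrier is 12.3 kcal/mol and its reaction energy -37.6 kcal/mol. The saddle point has C3-C8 at 1.89 Å (bond order 0.45) and C6-O5 at 2.53 Å (bond order 0.10). The 251 steps of its class, computed alike, have a median of 33% for how far the two forming bonds have come at the saddle point, and eight of ten lie between 26% and 44%; here it is 28% on the mean: this step lies inside that span. Up to a reaction energy of -30.8 kcal/mol, their median, these steps make up the more downhill half, with saddle points at a median of 28%; the other half at 39%: in this class the bonds have come less far at the saddle points of the more downhill steps; this step is of the more downhill half. Over 87 classes computed alike the classes' saddle points lie at a median of 27% in the most downhill third of the classes, by their median reaction energies (-107.9 kcal/mol to -31.5 kcal/mol), of 39% in the middle third and of 51% in the third at the uphill end (-9.5 kcal/mol to +39.7 kcal/mol); this step's class, at -30.8 kcal/mol, stands in the middle third; for related steps textbooks know this direction, the more downhill the earlier the saddle point, as the Hammond postulate. In 97 of every 100 steps of this step's class the bond that stands in C3-C8's place is further along at the saddle point than the one in C6-O5's, in 0 the other way round; in 3 the two are level or no call can be made; in this step C3-C8 is the further along. Eight of ten or more of the steps of this step's class keep within 11 points of its median; allow for as much on a next step of the class; less far the more downhill that next step is.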